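`C[C:2]#[N+:7][CH2-:5].CC(C)[C:3]#[CH:4]>>CC(C)[C:3]1=[CH:4][C:2](C)=[N:7][CH2:5]1`

`C[C:2]#[N+:7][CH2-:5].O=[N+]([O-])c1ccc([C:3]#[CH:4])cc1>>C[C:2]1=[N:7][CH2:5][C:3](c2ccc([N+](=O)[O-])cc2)=[CH:4]1`

The two reactions drawn here belong to one class: read from left to right, each is a 1,3-dipolar cycloaddition of a nitrile ylide to an alkyne.

Both reactions share the same nitrile ylide. In it a methyl group sits on C2, C2 is triply bonded to N7, and N7 is joined to the methylene end C5; N7 bears a formal positive charge and C5 a formal negative charge. Both also share a terminal alkyne unit, in which C4 carries one hydrogen and C3 carries the substituent. The two ends of the ylide chain, C2 and C5, bond to the two alkyne carbons: C2-C4 forms and C5-C3 forms, and no bond breaks as drawn. C4-C3 is drawn triple in the alkyne and double in the product. The carbon-nitrogen triple bond of the ylide likewise appears as a double bond in the product.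

The one group that differs stands on C3, an atom that acquires a new bond. The isopropyl member has an isopropyl group there, attached through its central carbon. The 4-nitrophenyl member has a benzene ring there, attached directly to C3, and its nitro group sits further off, on the ring carbon opposite the point of attachment.

Each product is a neutral five-membered ring of four carbons and one nitrogen. Within this ring, C2 keeps its methyl group and is doubly bonded to N7, C5 is a methylene carbon between N7 and C3, and C3 keeps the varied group.

The geometries come from B3LYP-D3(BJ)/def2-SVP for both levels; the numbers compared are electronic energies in the gas phase; the zero of both barriers is the separated molecules; a gap is called only where it is larger than 1.0 kcal/mol.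

The barriers at M06-2X/def2-TZVP are 9.9 kcal/mol for the isopropyl member and 5.2 kcal/mol for the 4-nitrophenyl member, a gap of 4.7 kcal/mol with the 4-nitrophenyl member as the lower.

For the isopropyl member the barrier at ωB97M-V/def2-TZVP is 9.5 kcal/mol, for the 4-nitrophenyl member it is 5.8 kcal/mol: the 4-nitrophenyl member has the lower barrier, by 3.7 kcal/mol.

Between M06-2X/def2-TZVP and ωB97M-V/def2-TZVP the two barriers move by -0.4 kcal/mol (the isopropyl member) and +0.6 kcal/mol (the 4-nitrophenyl member): the gap (the 4-nitrophenyl member's barrier less the isopropyl member's) goes from -4.7 kcal/mol to -3.7 kcal/mol and so moves by 1.0 kcal/mol.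

Over 327 counted pairs, made of 302 reactions of this class, barriers move by 0.4 kcal/mol in the median, gaps by 0.2 kcal/mol, each taken without its sign; in eight of ten pairs the gap moves by 0.3 kcal/mol at most; where the gap is called at M06-2X/def2-TZVP, in 203 pairs, the order holds at ωB97M-V/def2-TZVP in 195, turns in none and is too close to call in 8; the class's count takes in this pair too.

Where a further pair of the class comes in, the gap at M06-2X/def2-TZVP stands for the gap at ωB97M-V/def2-TZVP, give or take 0.3 kcal/mol in eight cases of ten; against a gap's 0.2 kcal/mol, a barrier's own median move is 0.4 kcal/mol: twice as much or more; none of these numbers says how accurate either level is.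

This pair's gap moves by 1.0 kcal/mol, beyond the allowance of 0.3 kcal/mol; the order of the two holds, with the 4-nitrophenyl member the lower at M06-2X/def2-TZVP as at ωB97M-V/def2-TZVP.

How often such an estimate holds was counted on some computed cases of the class; for further cases it may hold less often.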